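`c1ccc([C:9]2=[N:1][C@H:2](c3ccccn3)[CH2:6]2)cc1>>c1ccc([C:9](/[N:1]=[CH:2]\c2ccccn2)=[CH2:6])cc1`

`c1ccc([C:9]2=[N:1][C@H:2](C3CC3)[CH2:6]2)cc1>>c1ccc([C:9](/[N:1]=[CH:2]\C2CC2)=[CH2:6])cc1`

Each of the two reactions drawn here, read from left to right, is a four-electron ring opening of a 1-azetine.

The single change between the two structures is the group on C2: a pyridine ring joined through the carbon next to its nitrogen in the 2-pyridyl member, and a three-membered carbon ring joined through one of its carbons in the cyclopropyl member. Each reactant is a four-membered ring of one nitrogen and three carbons, with one double bond in the ring. C9 carries a phenyl group and is doubly bonded to N1. C2 carries the varied group and one hydrogen and is a stereocentre. C6 is a methylene group bonded to both C2 and C9. The bond changes are the same in both members. C6-C2 breaks, and the ring opens there; no bond forms between atoms that were apart. C9-N1 drops to a single bond, while C6-C9 and N1-C2 each rise to a double bond. The varied group sits directly on a reacting atom: C2 is one end of the breaking bond and one end of a new double bond. Each product is an open chain with a terminal methylene at C6 at one end and an imine carbon at C2 at the other, the phenyl group still on C9 and the varied group still on C2, which is no longer a stereocentre.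

The barriers are told in electronic energy, in the gas phase; two barriers that lie 1.0 kcal/mol or less apart count as too close to call; the zero of both barriers is the reactant at its lowest located minimum; both levels are asked on one set of geometries, optimised at B3LYP-D3(BJ)/def2-SVP.

The 2-pyridyl member comes to a barrier of 36.6 kcal/mol at B3LYP/def2-SVP, the cyclopropyl member to one of 37.6 kcal/mol, a gap of 1.0 kcal/mol: too close to call.

At B3LYP-D3(BJ)/def2-SVP one finds a barrier of 34.7 kcal/mol for the 2-pyridyl member and of 36.6 kcal/mol for the cyclopropyl member; between the two lies a gap of 1.9 kcal/mol, the 2-pyridyl member being the lower.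

The change from B3LYP/def2-SVP to B3LYP-D3(BJ)/def2-SVP moves the 2-pyridyl member's barrier by -1.9 kcal/mol and the cyclopropyl member's by -1.0 kcal/mol; the cyclopropyl member's barrier less the 2-pyridyl member's makes a gap of +1.0 kcal/mol before the change and of +1.9 kcal/mol after, a move of 0.9 kcal/mol.

For the 399 pairs counted in this class, which 336 reactions make up, a gap moves by 0.2 kcal/mol in the median where a barrier moves by 0.3 kcal/mol (sizes alone), and by 0.8 kcal/mol or less in eight pairs of ten; of the 266 pairs whose gap is called at B3LYP/def2-SVP, the order is kept at B3LYP-D3(BJ)/def2-SVP by 254, turned round by none and too close to call for 12; this pair is among those counted.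

If a further pair of this class is in question, the gap at B3LYP-D3(BJ)/def2-SVP is usually found within 0.8 kcal/mol of the gap at B3LYP/def2-SVP; against a gap's 0.2 kcal/mol, a barrier's own median move is 0.3 kcal/mol: more, but not twice as much; the 0.8 kcal/mol comes from the spread of the gaps' moves and holds nothing of the error of either level.

Here the gap moves by 0.9 kcal/mol and so lies beyond the 0.8 kcal/mol that eight of ten keep; and an order that cannot be called at B3LYP/def2-SVP is called at B3LYP-D3(BJ)/def2-SVP: the lower barrier is the 2-pyridyl member's.

How often such an estimate holds was counted on some computed cases of the class; for further cases it may hold less often.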